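`[CH3:6][OH:3].CC(=O)OC[C:1](C(F)F)=[O:2]>>[CH2:6]=[O:3].CC(=O)OC[C@@H:1](C(F)F)[OH:2]`

`[CH3:6][OH:3].FC(F)[C:1](c1ccccn1)=[O:2]>>[CH2:6]=[O:3].FC(F)[C@@H:1](c1ccccn1)[OH:2]`

Read from left to right, both reactions drawn here are of one class: each is an uncatalysed transfer of two hydrogens from an alcohol to a carbonyl group.

One group separates these two reactions: the substituent on C1, an acetoxymethyl group in the acetoxymethyl member and a pyridine ring in the 2-pyridyl member. C1 is the carbonyl carbon of a ketone, double-bonded to O2 and also bearing a difluoromethyl group in both members. The changed group sits directly on this reacting atom, which takes up a new bond to hydrogen. In the acetoxymethyl member a methylene carbon joins C1, and the acetate oxygen stands on that methylene. In the 2-pyridyl member C1 is attached to a carbon of the six-membered ring, next to the ring nitrogen. The partner in both is methanol, with C6 as its carbon, O3 as its oxygen, H6 on C6 and H3 on O3. In both reactions H6-C6 breaks and H6-C1 forms, while O3-H3 breaks and H3-O2 forms. C6-O3 rises to a double bond, and C1-O2 drops to a single bond. The products are formaldehyde and a secondary alcohol, in which C1 carries the former H6, O2, the difluoromethyl group and the group that varies.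

One set of geometries, from the gas phase, serves both media; the zero of both barriers is the separated molecules; all barriers here are electronic energies from one level, B3LYP-D3(BJ)/def2-SVP; gaps of 1.0 kcal/mol or less are left uncalled.

In the gas phase the calculation gives 17.3 kcal/mol for the acetoxymethyl member and 21.1 kcal/mol for the 2-pyridyl member, a gap of 3.8 kcal/mol with the acetoxymethyl member as the lower.

In a conductor-like polarizable continuum model of acetonitrile one finds a barrier of 20.8 kcal/mol for the acetoxymethyl member and of 23.7 kcal/mol for the 2-pyridyl member; the gap is 2.9 kcal/mol, and the lower barrier is the acetoxymethyl member's.

Between the gas phase and the conductor-like model of acetonitrile the two barriers move by +3.5 kcal/mol (the acetoxymethyl member) and +2.6 kcal/mol (the 2-pyridyl member); taken as the 2-pyridyl member's barrier less the acetoxymethyl member's, the gap is +3.8 kcal/mol in the gas phase and +2.9 kcal/mol in the conductor-like model of acetonitrile, a move of 0.9 kcal/mol.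

Over 251 counted pairs, made of 227 reactions of this class, the median size of a barrier's move is 2.4 kcal/mol, that of a gap's move 0.4 kcal/mol; 0.9 kcal/mol or less is the move of eight gaps in ten; of the 135 pairs whose gap is called in the gas phase, the order in the conductor-like model of acetonitrile is the same in 110, the reverse in none and too close to call in 25; the count takes in this pair too.

Where a further pair of the class comes in, the gap in the gas phase stands for the gap in the conductor-like model of acetonitrile, give or take 0.9 kcal/mol in eight cases of ten; against a gap's 0.4 kcal/mol, a barrier's own median move is 2.4 kcal/mol: twice as much or more; none of these numbers says how accurate the continuum model is.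

Worked on this pair: a move of 0.9 kcal/mol, within the allowance of 0.9 kcal/mol; the acetoxymethyl member has the lower barrier in the gas phase and in the conductor-like model of acetonitrile alike: the order holds.

How often such an estimate holds was counted on some computed cases of the class; for further cases it may hold less often.

On the same geometries the more reliable ωB97M-V/def2-TZVP gives gas-phase barriers of 27.9 kcal/mol for the acetoxymethyl member and 30.2 kcal/mol for the 2-pyridyl member.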